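`CC(C)(C)[N:2]=[N+:6]=[N-:1].C1[CH:5]=[CH:9]1>>CC(C)(C)[N:2]1[N:6]=[N:1][C@@H:9]2C[C@H:5]12`

`C[Si](C)(C)[N:2]=[N+:6]=[N-:1].C1[CH:5]=[CH:9]1>>C[Si](C)(C)[N:2]1[N:6]=[N:1][C@@H:9]2C[C@H:5]12`

Taken from left to right as drawn, the one reaction is a 1,3-dipolar cycloaddition of an azide to an alkene and so is the other.

Both the tert-butyl member and the trimethylsilyl member use the same partner, cyclopropene, a three-membered carbon ring with its double bond between C5 and C9, and both azides carry the same chain of three nitrogens, N2, N6 and N1. On the left of each arrow stand two separate molecules, the azide and cyclopropene. On the right stands one molecule with two rings: a new five-membered ring runs through N2, N6, N1, C9 and C5, and it shares the C5-C9 edge with the three-membered ring. The right-hand side has two bonds that the left-hand side lacks, N2-C5 and N1-C9. No bond is lost outright: C5-C9 drops to a single bond, and so does N2-N6. The plus charge on N6 and the minus charge on N1 are gone from the right-hand side. The one group that changes is the one on N2: a tert-butyl group, attached through its central carbon, in the tert-butyl member, and a trimethylsilyl group, attached through silicon, in the trimethylsilyl member. On both sides of the arrow that group sits directly on N2, an atom that gains a new bond.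

Either member's reaction energy is a difference between the separate, relaxed molecules of the two sides: right-hand side less left-hand side; lower means more negative or less positive, and a lower member is named only where the two differ by more than 1.0 kcal/mol; the level B3LYP-D3(BJ)/def2-SVP and the gas phase are common to the four reaction energies; the four numbers rest on the structures optimised at B3LYP-D3(BJ)/def2-SVP, on which the harmonic frequencies are computed at the same level; each free energy is that of ideal gases at 1 atm and 298.15 K; both reactions join two molecules into one; the entropy lost with the free motion of two molecules enters only the free energy, with a plus sign.

In electronic energy, -52.2 kcal/mol is computed as the reaction energy of the tert-butyl member, -47.7 kcal/mol as that of the trimethylsilyl member; the tert-butyl member's reaction energy is the lower of the two, by 4.5 kcal/mol.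

The tert-butyl member has a reaction energy of -34.4 kcal/mol in free energy, the trimethylsilyl member one of -30.3 kcal/mol: the tert-butyl member is lower in reaction energy by 4.1 kcal/mol.

The trimethylsilyl member's reaction energy less the tert-butyl member's equals the energy of an exchange on paper, in which the trimethylsilyl member's reaction runs forwards and the tert-butyl member's backwards.

The shifts from electronic energy to free energy are +17.8 kcal/mol (the tert-butyl member) and +17.4 kcal/mol (the trimethylsilyl member); the difference reads +4.5 kcal/mol in electronic energy and +4.1 kcal/mol in free energy and so changes by 0.4 kcal/mol.

For 490 pairs from 505 reactions of the class, one reaction energy shifts by 17.6 kcal/mol and a pair's difference by 0.4 kcal/mol (median sizes); in eight pairs out of ten the difference changes by 0.7 kcal/mol at most; for the 350 pairs that can be ranked in electronic energy, the ranking in free energy is the same in 320, reversed in 1 and too close to call in 29; this pair was itself counted.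

Looking ahead to the next pair of this class, estimate the difference in free energy by the one in electronic energy; eight times out of ten the two lie within 0.7 kcal/mol; in 320 of the 350 ranked pairs the lower member stays the same; for a single reaction energy the median shift is 17.6 kcal/mol, two times the difference's 0.4 kcal/mol or more; whether the harmonic treatment is right in itself, these counts do not say.

Held against that rule, this pair's difference changes by 0.4 kcal/mol, within the rule's 0.7 kcal/mol; the tert-butyl member stays the lower member, in electronic energy and in free energy.

How often such an estimate holds was counted on some computed cases of the class; for further cases it may hold less often.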